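In the step `CC(C)(C)[C@:3]1(F)[CH:9]=[CH:5][C:2]1=O>>CC(C)(C)/[C:3](F)=[CH:9]/[CH:5]=[C:2]=O`, the bond C2-C3 breaks, and no bond between a new pair of atoms forms. The reactant holds a four-membered ring made of C2, C3, C9 and C5. C3 carries the fluorine and the tert-butyl group, C2 carries the carbonyl oxygen, and C5 and C9 carry one hydrogen each. The remaining bonds of the ring are redrawn as well. C5-C9 drops to a single bond. C9-C3 rises to a double bond. C2-C5 rises to a double bond, so C2 ends up with a double bond on each side, one to C5 and one to the oxygen. The product is an open chain, with the fluorine and the tert-butyl group on C3 at one end and the oxygen on C2 at the other. The step drawn here, read from left to right, is an electrocyclic ring opening of a cyclobutenone to a vinylketene.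

The saddle point and the minima on both sides of it were optimised at B3LYP-D3(BJ)/def2-SVP, and every other level named here is a single point on those geometries. How high is the barrier of this step, and on which side of zero does the reaction energy lie? How far do the two numbers differ from level to level? Unless the sentence names something else, read every energy as electronic energy at B3LYP-D3(BJ)/def2-SVP in the gas phase and every barrier as measured from the reactant at its lowest located minimum. For the passage through the saddle point, the calculation finds a barrier that comes to 34.3 kcal/mol above the reactant at its lowest located minimum, in electronic energy at B3LYP-D3(BJ)/def2-SVP in the gas phase. The step as a whole has a reaction energy that comes to -8.1 kcal/mol between the reactant and the product, each at its lowest located minimum, in electronic energy at B3LYP-D3(BJ)/def2-SVP in the gas phase.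

A second density functional comes next. Its single points return a barrier that comes to 35.6 kcal/mol above the reactant at its lowest located minimum, in electronic energy at PBE0-D3(BJ)/def2-TZVP//B3LYP-D3(BJ)/def2-SVP in the gas phase. For the two ends of the step they return a reaction energy that comes to -4.6 kcal/mol between the reactant and the product, each at its lowest located minimum, in electronic energy at PBE0-D3(BJ)/def2-TZVP//B3LYP-D3(BJ)/def2-SVP in the gas phase. As for the shift, set against B3LYP-D3(BJ)/def2-SVP, PBE0-D3(BJ)/def2-TZVP//B3LYP-D3(BJ)/def2-SVP raises the barrier, counted from the reactant at its lowest located minimum, by 1.3 kcal/mol; both barriers are in electronic energy in the gas phase.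

Three levels remain, and they share a density functional while the basis set changes from one to the next. The saddle point in the opening one carries a barrier that comes to 39.3 kcal/mol above the reactant at its lowest located minimum, in electronic energy at ωB97X-D/def2-SVP//B3LYP-D3(BJ)/def2-SVP in the gas phase. The two minima there have a reaction energy that comes to -3.5 kcal/mol between the reactant and the product, each at its lowest located minimum, in electronic energy at ωB97X-D/def2-SVP//B3LYP-D3(BJ)/def2-SVP in the gas phase. In terms of the shift, set against B3LYP-D3(BJ)/def2-SVP, ωB97X-D/def2-SVP//B3LYP-D3(BJ)/def2-SVP raises the barrier, counted from the reactant at its lowest located minimum, by 5.0 kcal/mol; both barriers are in electronic energy in the gas phase.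

The single points of the second of the three yield a barrier that comes to 37.9 kcal/mol above the reactant at its lowest located minimum, in electronic energy at ωB97X-D/def2-TZVP//B3LYP-D3(BJ)/def2-SVP in the gas phase. The two ends of the step come with a reaction energy that comes to -4.7 kcal/mol between the reactant and the product, each at its lowest located minimum, in electronic energy at ωB97X-D/def2-TZVP//B3LYP-D3(BJ)/def2-SVP in the gas phase. For this pair of barriers, set against B3LYP-D3(BJ)/def2-SVP, ωB97X-D/def2-TZVP//B3LYP-D3(BJ)/def2-SVP raises the barrier, counted from the reactant at its lowest located minimum, by 3.6 kcal/mol; both barriers are in electronic energy in the gas phase.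

The saddle point in the third now carries a barrier that comes to 38.8 kcal/mol above the reactant at its lowest located minimum, in electronic energy at ωB97X-D/6-311+G(d,p)//B3LYP-D3(BJ)/def2-SVP in the gas phase. The minima on both sides have a reaction energy that comes to -3.1 kcal/mol between the reactant and the product, each at its lowest located minimum, in electronic energy at ωB97X-D/6-311+G(d,p)//B3LYP-D3(BJ)/def2-SVP in the gas phase. The shift closes the series: set against B3LYP-D3(BJ)/def2-SVP, ωB97X-D/6-311+G(d,p)//B3LYP-D3(BJ)/def2-SVP raises the barrier, counted from the reactant at its lowest located minimum, by 4.5 kcal/mol; both barriers are in electronic energy in the gas phase.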